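`Clc1ccc([C:2]#[N+:9][S-:4])cc1.C[C:7](C=O)=[CH2:3]`

As drawn, a para-chlorophenyl group sits on C2, a methyl group and a formyl group sit on C7, and C3 is a bare methylene end: `Clc1ccc([C:2]#[N+:9][S-:4])cc1.C[C:7](C=O)=[CH2:3]>>C[C@:7]1(C=O)[C:2](c2ccc(Cl)cc2)=[N:9][S:4][CH2:3]1`. As drawn, from left to right, this step is a 1,3-dipolar cycloaddition of a nitrile sulfide to an alkene.

The reactant with the chlorine holds a chain of three atoms, C2, N9 and S4, with the aryl ring on the carbon end. C2 is joined to N9 by a triple bond. N9 carries a formal positive charge, and S4, at the other end of the chain, carries a formal negative charge and has no further substituent. The other reactant is an unsaturated aldehyde. Its carbon-carbon double bond runs between C7 and C3. C7 has no hydrogen: it bears the methyl group and the formyl group, whose carbonyl carbon is bonded directly to C7. C3 bears two hydrogens and nothing else.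

Two new bonds form in this step. C2-C7 forms between the carbon end of the chain and the substituted alkene carbon. S4-C3 forms between the sulfur end of the chain and the methylene end. C2-N9 is drawn triple on the left of the arrow and double on the right, and C7-C3 drops to a single bond. The product holds a new five-membered ring of C7, C2, N9, S4 and C3, and its drawing has no formal charges. In that ring, C2 bears the aryl group and a double bond to N9, S4 is bonded to N9 and C3, and C7 is a stereocentre carrying the methyl group, the formyl group, C2 and C3.

Both barriers are electronic energies in the gas phase, counted from the separated molecules, on geometries from B3LYP-D3(BJ)/def2-SVP. The barrier of this step: 2.4 kcal/mol at B3LYP-D3(BJ)/def2-SVP; 4.8 kcal/mol at B3LYP-D3(BJ)/def2-TZVP; the move, +2.4 kcal/mol. Among the 462 steps of its class computed alike the median move is +3.0 kcal/mol; between +2.2 kcal/mol and +4.2 kcal/mol lie eight of ten: this step lies inside that span. For a next step of this class computed alike: add the class's median to the barrier at B3LYP-D3(BJ)/def2-SVP and allow for 1.2 kcal/mol: in eight of ten or more of these steps the sum lay that near the barrier at B3LYP-D3(BJ)/def2-TZVP. On this step itself 2.4 kcal/mol with the median added gives 5.4 kcal/mol, 0.6 kcal/mol from the 4.8 kcal/mol at B3LYP-D3(BJ)/def2-TZVP: within that allowance; with nothing added the two barriers lie 2.4 kcal/mol apart; this step is one of the 462 steps counted.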